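Which groups sit on or next to the reacting atoms, as the structures are drawn? The step is `C=[C:5]([N:4]=[C:6](N)N)[NH:8]N>>C=[C:5]=[N:4][C:6](N)(N)[NH:8]N`. The steps of one class all share one pattern of changing bonds between the same elements; in this step a carbon-nitrogen bond forms, a carbon-nitrogen bond breaks, a carbon-nitrogen single bond becomes a double bond and a carbon-nitrogen double bond becomes a single bond; the members are steps that start from one molecule, taken from a public data set and computed anew. The sorting looks at the changing bonds and at which of them share an atom, at nothing beyond in the molecule; the members hold up to 10 non-hydrogen atoms.

What does the reactant `C=[C:5]([N:4]=[C:6](N)N)[NH:8]N` carry at these atoms? C5 has three neighbours: a methylene end joined to it by a double bond, N4 and N8. N8 carries one hydrogen and an amino group. N4 bears no hydrogen and is joined to C6 by a double bond. C6 carries two amino groups, which makes it a carbon with three nitrogen neighbours. The atoms that take part in the change lie in the chain N8, C5, N4, C6.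

Which bonds change along that chain? N8 exchanges one carbon partner for the other: N8-C6 forms and N8-C5 breaks. C6-N4 drops to a single bond, and C5-N4 rises to a double bond. At the saddle point the reacting atoms form a ring of four atoms.

What is new in the product `C=[C:5]=[N:4][C:6](N)(N)[NH:8]N`? C5 now bears two double bonds, one to the methylene end and one to N4. C6 now bears four single bonds to nitrogen.

Gas phase, electronic energies, barriers from the minimum at the reactant end of the path; the geometries come from B3LYP-D3(BJ)/def2-SVP. This step's barrier reads 62.0 kcal/mol at M06-2X/def2-TZVP and 59.7 kcal/mol at ωB97M-V/def2-TZVP, a move by -2.3 kcal/mol. Of its class 116 steps are computed alike: for them that move has a median of -1.6 kcal/mol, and eight of ten lie between -2.4 kcal/mol and -0.6 kcal/mol: this step lies inside that span. What carries over to a next step computed alike is the barrier at M06-2X/def2-TZVP plus the class's median, with an allowance of 1.0 kcal/mol, as an estimate of the barrier at ωB97M-V/def2-TZVP: of the steps counted, eight of ten or more bear that out. With nothing added this step's barriers at M06-2X/def2-TZVP and at ωB97M-V/def2-TZVP lie 2.3 kcal/mol apart; with the median added the sum reads 60.4 kcal/mol and misses by 0.7 kcal/mol: within the allowance. This step is one of the 116 steps counted.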